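Here is the step on the board today, so read it with me: `CC(C)(C)[C@H]1[C@H]([N+](=O)[O-])[C@@H:1]2[CH:9]=[N:2][C@H:7]1[N:4]=[N:5]2>>CC(C)(C)[C@H]1[C@H]([N+](=O)[O-])[CH:1]=[CH:9][N:2]=[CH:7]1.[N:5]#[N:4]`. What struck the forecaster on seeing these structures? The forecaster thought that this step should run strongly downhill, and it reasoned that an exceptionally stable leaving molecule would carry it there. The step drawn here, read from left to right, is a retro-Diels-Alder loss of dinitrogen from the bicyclic adduct of an azine and an alkene.

Now look at the drawing yourself. Three two-atom bridges join C1 and C7: the pair N5 and N4, the pair C9 and N2, and a pair of saturated carbons, one bearing the nitro group and the other the tert-butyl group. The nitro carbon sits on C1, and the tert-butyl carbon sits on C7. C1-N5 and N4-C7 break, and dinitrogen leaves. C1-C9 rises to a double bond, C7-N2 rises to a double bond, N5-N4 rises to a triple bond, and N2-C9 drops to a single bond.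

Which of the two breaking bonds would stretch further? The forecaster reasoned that N4-C7 should be the longer one at the transition state. The forecaster argued that loosening N4-C7 would put a radical-like carbon next to N2, where it could couple into the lone pair of that nitrogen, but this mistakes the orbital: that lone pair lies in the plane of the imine, and such a carbon would conjugate with the N2-C9 π bond instead. And the height of the climb? The forecaster reasoned that the conjugation gained across C1, C9, N2 and C7 should bear on the barrier. Where would the transition state lie on the path? The forecaster judged that it would be central, with both bonds already stretched.

Time to open the calculation. The setting, unless another is named: electronic energy, ωB97X-D/def2-TZVP//B3LYP-D3(BJ)/def2-SVP, the gas phase, with a barrier measured from the minimum at the reactant end of the path. How high is the climb? The calculation finds a 10.9 kcal/mol barrier in electronic energy above the minimum at the reactant end of the path at ωB97X-D/def2-TZVP//B3LYP-D3(BJ)/def2-SVP in the gas phase. The blind forecast of 26.0 kcal/mol for the barrier in electronic energy above the minimum at the reactant end of the path at ωB97X-D/def2-TZVP//B3LYP-D3(BJ)/def2-SVP in the gas phase proved 15.1 kcal/mol too high. For the step as a whole, the computed figure is a reaction energy of -35.8 kcal/mol in electronic energy between the minima at the two ends of the path at ωB97X-D/def2-TZVP//B3LYP-D3(BJ)/def2-SVP in the gas phase. The saddle point has a single imaginary frequency of 499i cm-1, and the path runs in one stage.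

Now take the two breaking bonds one at a time. Along the path you meet C1-N5 measuring 1.51 Å at the reactant end of the path, then C1-N5 measuring 1.88 Å at the transition state. The forecast of 2.12 Å for C1-N5 proved 0.24 Å too long. On the other side of the cage, the optimised structures have N4-C7 measuring 1.50 Å at the reactant end of the path, then N4-C7 measuring 1.76 Å at the transition state. The forecast of 2.22 Å for N4-C7 proved 0.46 Å too long. Set side by side, N4-C7 at the transition state, 1.76 Å, is shorter than C1-N5, 1.88 Å. The forecast that N4-C7 would be the longer of the two does not hold.

One more convention before you go on. The charges are IAO charges and the bond orders are of Wiberg's kind, in the IAO basis, at B3LYP-D3(BJ)/def2-SVP. How far have the bonds come at the saddle point? For the two breaking bonds you read a bond order of 0.55 for C1-N5 at the transition state and a bond order of 0.61 for N4-C7. The nitrogen pair shows a bond order of 2.34 for N5-N4. Around the ring you find a bond order of 1.25 for C1-C9, a bond order of 1.24 for C7-N2 and a bond order of 1.60 for N2-C9. In terms of progress, C1-N5 has covered 41% of the way to its product bond order, and N4-C7 has covered 35% of the way to its product bond order. On average the two breaking bonds stand at 38% of their change in bond order, with a synchronicity of 0.91 at the transition state. The blind forecast that the transition state would be central does not hold: this is an early transition state.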